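`C/[N:2]=[N+:3](\C)[N-:6]c1ccc(F)cc1.Cl[C:9]#[CH:8]>>C[N:2]1[N:3](C)[N:6](c2ccc(F)cc2)[C:9](Cl)=[CH:8]1`

`C/[N:2]=[N+:3](\C)[N-:6]c1ccc(F)cc1.Br[C:9]#[CH:8]>>C[N:2]1[N:3](C)[N:6](c2ccc(F)cc2)[C:9](Br)=[CH:8]1`

The pair shown is made of two reactions of a single class: from left to right as drawn, a 1,3-dipolar cycloaddition of an azimine to an alkyne each time.

Same in both, the chloro member and the bromo member: the azimine on the left-hand side. It is a chain of three nitrogens. N2 carries a methyl group and is double-bonded to N3, N3 carries a methyl group and the formal plus charge, and N6 carries the formal minus charge and a para-fluorophenyl ring. Its partner in each reaction is an alkyne, with C9 triple-bonded to C8 and a hydrogen on C8.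

The right-hand side of each reaction is one neutral molecule with a ring of five atoms, running N2, N3, N6, C9, C8 and back to N2. Two bonds are new there, alike in both reactions: N2-C8 forms and N6-C9 forms. No pair of bonded atoms comes apart. Two bonds change as drawn: N2-N3 drops to a single bond, and C8-C9 goes from a triple bond to a double bond. The formal charges on N3 and N6 are gone.

The one group changed is the halogen on C9: chlorine in the chloro member, bromine in the bromo member. On the left-hand side it sits on the alkyne carbon C9. On the right-hand side it sits on the ring carbon C9, which is now bonded to N6. On both sides, then, the group stands directly on an atom whose bonds change.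

At neither level is a structure relaxed again: reactants and products stand as optimised at B3LYP-D3(BJ)/def2-SVP; a difference of 1.0 kcal/mol or less is too close to call; above that, the lower reaction energy is the more negative or less positive one; only the level changes; the reaction energies stay electronic and in the gas phase; one definition serves both members: right-hand side less left-hand side, taken between the separate, relaxed molecules of the two sides.

The chloro member has a reaction energy of -50.3 kcal/mol at B3LYP/def2-SVP, the bromo member one of -48.5 kcal/mol, so that the chloro member lies 1.8 kcal/mol lower.

At B3LYP-D3(BJ)/def2-SVP, -58.8 kcal/mol is computed as the reaction energy of the chloro member, -57.5 kcal/mol as that of the bromo member; the two differ by 1.3 kcal/mol, with the chloro member the lower.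

The bromo member's reaction energy less the chloro member's equals the energy of an exchange on paper, in which the bromo member's reaction runs forwards and the chloro member's backwards.

Putting B3LYP-D3(BJ)/def2-SVP in place of B3LYP/def2-SVP shifts the chloro member's reaction energy by -8.5 kcal/mol and the bromo member's by -9.0 kcal/mol; the difference was +1.8 kcal/mol and becomes +1.3 kcal/mol: a change of 0.5 kcal/mol.

For 570 pairs from 377 reactions of the class, by size, reaction energies shift by 8.0 kcal/mol in the median and differences change by 0.4 kcal/mol; eight in ten differences change by no more than 0.9 kcal/mol; for the 460 pairs that can be ranked at B3LYP/def2-SVP, the ranking at B3LYP-D3(BJ)/def2-SVP is the same in 424, reversed in none and too close to call in 36; this pair is part of that count.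

If the pair is a new one of this class, estimate the difference at B3LYP-D3(BJ)/def2-SVP by the one at B3LYP/def2-SVP; eight times out of ten the two lie within 0.9 kcal/mol; the ranking is kept in 424 of 460 ranked pairs; one reaction energy alone shifts by 8.0 kcal/mol in the median, at least double the 0.4 kcal/mol of a difference; the accuracy of either level is not what these counts test.

The rule, applied to this pair, misses by 0.5 kcal/mol, within the 0.9 kcal/mol allowed; the ranking is the same both times: the chloro member lies lower at B3LYP/def2-SVP and at B3LYP-D3(BJ)/def2-SVP.

How often such an estimate holds was counted on some computed cases of the class; for further cases it may hold less often.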